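`Fc1cccc([C:4]#[N+:8][N-:2][C:3]2=[C:10]([CH3:1])CCC2)c1`

The bond to make is H1-C4 and the bond to break is H1-C1, in `Fc1cccc([C:4]#[N+:8][N-:2][C:3]2=[C:10]([CH3:1])CCC2)c1>>Fc1cccc(/[CH:4]=[N:8]/[N:2]=[C:3]2/CCC[C:10]2=[CH2:1])c1`. As drawn, from left to right, this step is a [1,6] shift of hydrogen from a methyl group, cis to the dipole on the far carbon of the vinyl group, to the nitrile carbon of an N-vinyl nitrile imine, giving an azine. This shift is one of two rival steps of this nitrile imine, and this calculation does not show it to beat the other, ring closure to a 4H-pyrazole.

The reactant is `[CH3:1][C:10]1=[C:3]([N-:2][N+:8]#[C:4]c2cccc(F)c2)CCC1`. Its nitrile carbon C4 carries a phenyl ring with a fluorine meta to C4 and no hydrogen, and it is triple-bonded to N8, which bears the formal positive charge. N8 is joined to N2, which bears the formal negative charge, and N2 is joined to C3. C3 and C10 are the two alkene carbons of a five-membered carbocycle, and three methylene groups complete that ring between them. C10 carries the methyl carbon C1, which has three hydrogens, H1 among them. H1 leaves C1 and passes to C4, the two ends of the six-atom chain C1, C10, C3, N2, N8, C4. C1-C10 rises to a double bond, and C1 becomes a methylene end with two hydrogens, standing outside the ring. C10-C3 drops to a single bond. C3-N2 rises to a double bond, and C3 then holds N2, C10 and a ring methylene. N8-C4 is drawn triple in the reactant and double in the product, where C4 holds the former H1, the fluorophenyl ring and N8. The product is the azine `C=C1CCC/C1=N/N=C/c1cccc(F)c1`, with no formal charge on any atom.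

The structures are the gas-phase ones throughout, and a solvent model is laid on them in single-point calculations; each barrier stands above the reactant at its lowest located minimum; the barriers told here are electronic energies, all at B3LYP-D3(BJ)/def2-SVP. In the gas phase this step's barrier is 25.4 kcal/mol; in a conductor-like polarizable continuum model of toluene it is 25.0 kcal/mol, and the shift is -0.4 kcal/mol. Taking the 99 counted steps of the class together, a median shift of -0.3 kcal/mol is found, and a span of -0.5 kcal/mol to -0.1 kcal/mol for eight of ten; this step belongs to those counted and lies within that span. If a further step of this class is in question, the estimate of the barrier in the conductor-like model of toluene is the value in the gas phase less 0.3 kcal/mol, the margin being 0.2 kcal/mol (so far does the span reach from its median); the margin speaks of the shift alone and leaves open whether the continuum model is right; at 0.2 kcal/mol the margin is over half of the median's 0.3 kcal/mol: the rule says which way the barrier shifts rather than how far. For the step at hand, 25.4 kcal/mol less 0.3 kcal/mol gives 25.1 kcal/mol, and the calculation in the conductor-like model of toluene has 25.0 kcal/mol; the gap, 0.1 kcal/mol, lies inside the margin; with nothing taken off the gap would be 0.4 kcal/mol.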